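`O=[C:2]=[N:3][CH3:8]`

One change separates the two reactions: a hydrogen on C8 in `[CH3:8][N:3]=[C:2]=O` is a methyl group on C8 in `CCN=C=O`. Everything else in the drawn structures is kept. Written with labels, the hydrogen member is `O=[C:2]=[N:3][CH3:8]>>O=[CH:2][N:3]=[CH2:8]` and the methyl member is `C[CH2:8][N:3]=[C:2]=O>>C/[CH:8]=[N:3]\[CH:2]=O`.

Where does the changed group sit? It sits on C8, an atom that gives up a bond. In the reactant H8 is bonded to C8; in the product the former H8 is bonded to C2. So C8-H8 breaks and C2-H8 forms. Beside these, C8-N3 rises to a double bond and N3-C2 drops to a single bond. At the transition state the reacting atoms H8, C2, N3 and C8 form a ring of four atoms.

What has to be known? How high is each barrier, and what does the methyl group do to it? How long are the two bonds to H8 at each saddle point? Where does each reaction stand in energy on the product side?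

An energy means something only once its convention is fixed: barriers are counted from the reactant as the data set optimised it on its own; unless something else is named they are given in electronic energy, in the gas phase, at B3LYP-D3/TZVP. The energies are the RGD1 data set's own, at B3LYP-D3/TZVP; the set assigned each saddle point to its reaction with a trained classifier and reports no path followed from any of them at a DFT level; bond orders and charges are ours, at B3LYP-D3(BJ)/def2-SVP on the data set's geometries. On the barriers, the computed result is that from the hydrogen member to the methyl member the barrier in electronic energy at B3LYP-D3/TZVP in the gas phase (above the reactant as the data set optimised it on its own) goes down by 9.0 kcal/mol, from 90.7 kcal/mol to 81.7 kcal/mol.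

The methyl group stands on C8. The bond to ask about next is C8-H8, and with it C2-H8, the other bond to the same hydrogen. In the optimised saddle point, C8-H8 at the transition state of the hydrogen member, 1.62 Å, is longer than C2-H8, 1.35 Å. For the other reaction, C2-H8 at the transition state of the methyl member, 1.33 Å, is shorter than C8-H8, 1.63 Å.

How do the two saddle points look when set side by side? A word on the measure is needed: the bond orders are of Wiberg's kind, in the IAO basis, at B3LYP-D3(BJ)/def2-SVP on the data set's geometries. By that measure and by the distances, the two members are about the same in the C2-H8 distance, the C8-H8 distance, the mean share of their change in bond order that the two forming and breaking bonds have made and the synchronicity, all at the transition state.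

That leaves the product side. What does forming the product take in each case? Here the reaction energy in electronic energy at B3LYP-D3/TZVP in the gas phase (between the molecules of the two sides, each as the data set optimised it on its own) for the methyl member, 17.5 kcal/mol, is lower than that for the hydrogen member, 21.7 kcal/mol.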